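`C[CH:8]=[O:1].C=[C:6]=[N:3]C`

Four atoms, O1, C8, N3 and C6, form the ring in which the bonds change at the saddle point of `C[CH:8]=[O:1].C=[C:6]=[N:3]C>>C=[C:6]1[O:1][CH:8](C)[N:3]1C`. Sorted by what happens to the bonds, this step stands with steps that start from two molecules, from a public data set, recomputed at one level, in which likewise a carbon-nitrogen bond forms, a carbon-oxygen bond forms, a carbon-nitrogen double bond becomes a single bond and a carbon-oxygen double bond becomes a single bond. The class takes in which changing bonds share an atom and leaves out all else in a structure; in size the members go up to 9 non-hydrogen atoms. One molecule is acetaldehyde: its carbonyl carbon C8 bears a methyl group and a hydrogen and is double-bonded to the oxygen O1, which bears nothing else. The other molecule is a ketenimine, in which the carbon C6 bears no hydrogen and carries two double bonds, one to a methylene end and one to the nitrogen N3; N3 also bears a methyl group. Two bonds form between the molecules. N3-C8 forms, joining the ketenimine nitrogen to the carbonyl carbon of the aldehyde. C6-O1 forms, joining the ketenimine carbon to the aldehyde oxygen. In the same step, C8-O1 drops to a single bond and N3-C6 drops to a single bond. The product is a one-to-one adduct with a new ring of carbon, oxygen, carbon and nitrogen. In it, C8 is a saturated carbon bearing O1, N3, its methyl group and its hydrogen; C6 bears O1, N3 and the double bond to the methylene end, which stands outside the ring; N3 bears three single bonds, and O1 two. In this class two molecules meet at the saddle point; level, geometries and harmonic frequencies: B3LYP-D3(BJ)/def2-SVP; ideal gases, 298.15 K, 1 atm each; barriers count from the separated molecules. A free energy of activation holds more than the electronic barrier: the changes in zero-point energy and thermal enthalpy, and the entropy change times minus the temperature. For this step the calculation gives 33.2 kcal/mol in electronic energy and 47.0 kcal/mol in free energy: its correction is +13.8 kcal/mol. Taken alone the entropy term amounts to +13.1 kcal/mol; joining two freely moving molecules into one unit at the saddle point trades translation and rotation for vibration. Counted over 46 of the class's steps, the correction has a median of +14.1 kcal/mol; the middle four fifths reach from +12.8 kcal/mol to +15.1 kcal/mol; the step told here lies inside that range. To estimate a further step of this class, add 14.1 kcal/mol to its electronic barrier and expect to be within 1.3 kcal/mol, as for at least four in five counted steps. Checked on this step itself: 47.3 kcal/mol from the rule, 47.0 kcal/mol from the calculation, a distance of 0.3 kcal/mol, inside the margin.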